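The reaction as drawn is `C[C@@H:5]([CH3:4])[Se@@:7](c1ccc(C(F)(F)F)cc1)=[O:1]>>C[CH:5]=[CH2:4].FC(F)(F)c1ccc([Se:7][OH:1])cc1`. As drawn, from left to right, this step is a selenoxide syn elimination. The reactant is one neutral molecule, with the selenium atom Se7 at its centre. Se7 carries three groups: the oxygen atom O1, drawn with a double bond to Se7; an aryl group; and an isopropyl group attached through C5. The aryl group is a phenyl ring with a trifluoromethyl group para to Se7, and none of its atoms is among the labelled reacting atoms. C5 is the methine carbon of the isopropyl group: it bears one hydrogen, Se7, an unlabelled methyl group and the methyl carbon C4. C4 bears three hydrogens, and H4 is the one that moves. The named atoms thus form an open chain: H4 is bonded to C4, C4 to C5, C5 to Se7 and Se7 to O1, with O1 at the far end of the chain from the former H4. Five bonds change in this step. H4-C4 breaks and H4-O1 forms, which places H4 on the oxygen atom of the selenoxide. C5-Se7 breaks, and this separates the three-carbon skeleton from selenium. C4-C5 rises to a double bond, and Se7-O1 drops to a single bond. The bond from Se7 to the aryl group stays intact, and so do the bonds of the unlabelled methyl group. The product side holds two molecules: propene, `[CH2:4]=[CH:5]C`, in which C4 is a methylene end and C5 bears the methyl group and one hydrogen; and the selenenic acid `[OH:1][Se:7]c1ccc(C(F)(F)F)cc1`, in which Se7 bears the aryl group and O1, and O1 bears the former H4. B3LYP-D3(BJ)/def2-SVP for energies, geometries and harmonic frequencies alike, an ideal gas at 298.15 K and 1 atm; in this class one molecule passes through the saddle point, and barriers count from the reactant at its lowest located minimum. Added here are the changes in zero-point energy and thermal enthalpy and the entropy term, which is minus the temperature times the change in entropy. 17.1 kcal/mol in electronic energy, 13.9 kcal/mol in free energy: a correction of -3.2 kcal/mol. 69 reactions of the class are counted: their median correction is -3.6 kcal/mol, and four of five run from -4.3 kcal/mol to -3.0 kcal/mol; here it lies inside that range. A margin of 0.7 kcal/mol around the electronic barrier less 3.6 kcal/mol took in at least four in five of these reactions: keep it for a further reaction. Here: 17.1 kcal/mol less 3.6 kcal/mol leaves 13.5 kcal/mol, against 13.9 kcal/mol computed: 0.4 kcal/mol apart, inside the margin. With the geometries unchanged, a better level, ωB97M-V/def2-TZVP, gives this step an electronic barrier of 25.4 kcal/mol.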